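Start with what sits on the reacting atoms in `c1ccc([N+:9](=[CH2:5])[O-:8])cc1.C[C:7]#[C:2]c1ccco1>>C[C:7]1=[C:2](c2ccco2)[CH2:5][N:9](c2ccccc2)[O:8]1`. C5 is a bare methylene end bonded to N9. N9 carries the phenyl ring and O8, with a formal plus on N9 and a formal minus on O8. On the other molecule, C7 bears a methyl group and C2 bears the furyl ring, so both alkyne carbons are substituted. Two bonds form, C5-C2 and O8-C7. C5-N9 drops to a single bond, and C2-C7 is drawn triple on the left and double on the right, inside a new ring of five atoms.

As drawn, from left to right, this step is a 1,3-dipolar cycloaddition of a nitrone to an alkyne.

From these structures, how high should the climb be? The forecaster reasoned that an internal alkyne reacts less readily than a terminal one because both new bonds form at substituted carbons. It expected the furyl ring to twist or give up some conjugation on the way to the transition state. The forecaster judged the orientation drawn, with oxygen going to the methyl carbon, to be probably the less favoured of the two, since the furyl group would stabilise positive character at C2 if oxygen attacked there. It expected a barrier somewhat above that of a simple nitrone and alkyne pair.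

And where should the step end? The forecaster reasoned that both new sigma bonds are made from a pi bond of the alkyne and the carbon-nitrogen pi bond of the nitrone. It expected a strongly negative reaction energy because an alkyne pi bond is weaker than an alkene's and the product would keep the furyl ring conjugated to the ring double bond.

Now the height of the climb. Unless something else is named, an energy here is an electronic energy at ωB97M-V/def2-TZVP on geometries from B3LYP-D3(BJ)/def2-SVP in the gas phase and a barrier is counted from the separated molecules. The calculation gives a barrier that comes to 8.3 kcal/mol in electronic energy above the separated molecules at ωB97M-V/def2-TZVP//B3LYP-D3(BJ)/def2-SVP in the gas phase. The blind forecast of 19.0 kcal/mol for the barrier in electronic energy above the separated molecules at ωB97M-V/def2-TZVP//B3LYP-D3(BJ)/def2-SVP in the gas phase lies 10.7 kcal/mol over the calculated value.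

Next, the method. With the saddle point and the minima on both sides kept as optimised at B3LYP-D3(BJ)/def2-SVP, the barrier in electronic energy above the separated molecules in the gas phase comes to 3.3 kcal/mol at B3LYP-D3(BJ)/def2-SVP, 7.9 kcal/mol at B3LYP-D3(BJ)/def2-TZVP, 9.4 kcal/mol at ωB97X-D/6-311+G(d,p), 6.4 kcal/mol at ωB97X-D/def2-SVP and 8.3 kcal/mol at ωB97M-V/def2-TZVP. Keeping the functional and changing the basis, from B3LYP-D3(BJ)/def2-SVP to B3LYP-D3(BJ)/def2-TZVP//B3LYP-D3(BJ)/def2-SVP the barrier, counted from the separated molecules, rises by 4.6 kcal/mol; both barriers are in electronic energy in the gas phase. Keeping the basis and changing the functional, from B3LYP-D3(BJ)/def2-SVP to ωB97X-D/def2-SVP//B3LYP-D3(BJ)/def2-SVP the barrier, counted from the separated molecules, rises by 3.1 kcal/mol; both barriers are in electronic energy in the gas phase. Changing both, from B3LYP-D3(BJ)/def2-SVP to ωB97X-D/6-311+G(d,p)//B3LYP-D3(BJ)/def2-SVP the barrier, counted from the separated molecules, rises by 6.1 kcal/mol; both barriers are in electronic energy in the gas phase.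

The medium comes last, with one solvent under two models and then the other. For the first pair, the barrier, counted from the separated molecules, rises by 1.9 kcal/mol on the way from the gas phase into a conductor-like polarizable continuum model of toluene, at B3LYP-D3(BJ)/def2-SVP, in electronic energy. In the second model, the barrier, counted from the separated molecules, rises by 2.4 kcal/mol on the way from the gas phase into the SMD (solvation model based on density) continuum model of toluene, at B3LYP-D3(BJ)/def2-SVP, in electronic energy. Then the other solvent: the barrier, counted from the separated molecules, rises by 3.6 kcal/mol on the way from the gas phase into a conductor-like polarizable continuum model of acetonitrile, at B3LYP-D3(BJ)/def2-SVP, in electronic energy. Its second model is the last entry here: the barrier, counted from the separated molecules, rises by 3.3 kcal/mol on the way from the gas phase into the SMD (solvation model based on density) continuum model of acetonitrile, at B3LYP-D3(BJ)/def2-SVP, in electronic energy.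

Finally, where the step leads. The path ends in a -46.8 kcal/mol reaction energy in electronic energy between the minima at the two ends of the path at ωB97M-V/def2-TZVP//B3LYP-D3(BJ)/def2-SVP in the gas phase. The geometry's own level has a -44.6 kcal/mol reaction energy in electronic energy between the minima at the two ends of the path at B3LYP-D3(BJ)/def2-SVP in the gas phase. The two sides come to a -56.2 kcal/mol reaction energy in electronic energy between the separate, relaxed molecules of the two sides at ωB97M-V/def2-TZVP//B3LYP-D3(BJ)/def2-SVP in the gas phase. The blind forecast of -37.0 kcal/mol for the reaction energy in electronic energy between the separate, relaxed molecules of the two sides at ωB97M-V/def2-TZVP//B3LYP-D3(BJ)/def2-SVP in the gas phase lies 19.2 kcal/mol over the calculated value.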